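`C[CH:9]=[O:8].C/[CH:7]=[CH:4]\O`

Which bonds among C9, O8, C7 and C4 have to be made and broken in `C[CH:9]=[O:8].C/[CH:7]=[CH:4]\O>>C[C@@H:9]1[O:8][C@@H:7](C)[CH:4]1O`? In this step, as in every member of its class, a carbon-carbon bond forms, a carbon-oxygen bond forms, a carbon-carbon double bond becomes a single bond and a carbon-oxygen double bond becomes a single bond; the members are steps that start from two molecules, all from a public data set and recomputed here. Of a structure only the changing bonds, and which of them have an atom in common, decide on membership; 10 non-hydrogen atoms is the largest member's size.

What are the two molecules? Acetaldehyde, `C[CH:9]=[O:8]`, supplies C9, the carbonyl carbon, with a methyl group and a hydrogen on it, and O8, the carbonyl oxygen. The enol `C/[CH:7]=[CH:4]\O` supplies C7, which bears a methyl group and a hydrogen, and C4, which bears a hydroxyl group and a hydrogen. The drawing sets the methyl and the hydroxyl group on the same side of the C4-C7 double bond.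

Which atoms pair up? Two bonds form. C9-C4 is a new bond from the carbonyl carbon to the hydroxyl-bearing carbon, and O8-C7 is a new bond from the carbonyl oxygen to the methyl-bearing carbon of the enol. C4-C7 drops to a single bond, and C9-O8 drops to a single bond. At the saddle point the reacting atoms form a ring of four atoms.

What is new in `C[C@@H:9]1[O:8][C@@H:7](C)[CH:4]1O`? It has an oxetane ring, in which O8 links C9 and C7 on one side and C4, with its hydroxyl group, links them on the other. The drawing gives C9 and C7 defined configurations and leaves C4 without one.

On geometries from B3LYP-D3(BJ)/def2-SVP throughout: electronic energies in the gas phase, with barriers from the separated molecules.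

From B3LYP/def2-SVP to B3LYP-D3(BJ)/def2-SVP this step's barrier goes from 60.5 kcal/mol to 55.4 kcal/mol: by -5.1 kcal/mol. Its class, 193 steps computed alike, has a median of -5.7 kcal/mol for that change, with eight of ten from -7.1 kcal/mol to -4.8 kcal/mol: this step lies inside that span. For a next step of this class computed alike, add the class's median to its barrier at B3LYP/def2-SVP and allow 1.4 kcal/mol either way for the barrier at B3LYP-D3(BJ)/def2-SVP: the sum lay that near in eight of ten or more of the steps counted. Two distances for this step: 5.1 kcal/mol between its barriers at B3LYP/def2-SVP and at B3LYP-D3(BJ)/def2-SVP as they stand, 0.6 kcal/mol once the median is added (54.8 kcal/mol): the latter is within the allowance. This step belongs to the 193 steps counted.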